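What barrier does this step have in two kinds of calculation, and what do I allow for on a next step of its class?

Start with the groups on the reacting atoms as drawn in `C=C(C)/[CH:1]=[CH:5]/[C:2](C)=[O:8]>>C=C(C)[CH:1]1[C:2]2(C)[O:8][CH:5]21`: C2 bears a methyl group and C1 bears an isopropenyl group. In this step a carbon-carbon bond forms, a carbon-oxygen bond forms, a carbon-carbon double bond becomes a single bond and a carbon-oxygen double bond becomes a single bond; the steps of its class, steps that start from one molecule, taken from a public data set and computed anew, all share this pattern of bonds between the same elements. The sorting looks at the changing bonds and at which of them share an atom, at nothing beyond in the molecule; the members hold up to 9 non-hydrogen atoms.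

The reactant is one open-chain molecule, a ketone whose carbonyl carbon C2 is double-bonded to O8 and single-bonded to C5. C5 in turn is double-bonded to C1, and the two double bonds of the reacting atoms lie next to each other along the chain C1, C5, C2, O8. In the step, C2-C1 forms, linking the two atoms on either side of C5, and C5-O8 forms, linking the two atoms on either side of C2. C1-C5 drops to a single bond, and C2-O8 drops to a single bond. At the saddle point the reacting atoms C1, C2, O8 and C5 form a ring of four atoms. The product holds two new three-membered rings, one of the carbons C1, C2 and C5 and one of C2, O8 and C5, and they share the atoms C2 and C5. C2 and C5 each now have three ring bonds, C1 has two, and O8 is an ether oxygen.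

On geometries from B3LYP-D3(BJ)/def2-SVP throughout: electronic energies in the gas phase, with barriers from the minimum at the reactant end of the path. From B3LYP/def2-SVP to B3LYP-D3(BJ)/def2-SVP this step's barrier goes from 78.2 kcal/mol to 78.4 kcal/mol: by +0.2 kcal/mol. Over 118 steps of the class, computed alike, that change has a median of -0.4 kcal/mol; its middle eight tenths run from -0.9 kcal/mol to +0.4 kcal/mol: this step lies inside that span. A small median move, -0.4 kcal/mol: the allowance is what to mind; what carries over to a next step computed alike is the barrier at B3LYP/def2-SVP plus the class's median, with an allowance of 0.8 kcal/mol, as an estimate of the barrier at B3LYP-D3(BJ)/def2-SVP: eight of ten or more of the counted steps lay inside. Left as it stands, this step's 78.2 kcal/mol at B3LYP/def2-SVP lies 0.2 kcal/mol from its barrier at B3LYP-D3(BJ)/def2-SVP; the sum with the median, 77.8 kcal/mol, is 0.6 kcal/mol off, within the allowance; here the barrier at B3LYP/def2-SVP taken as it is lies nearer than the sum. The 118 steps counted include this step.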